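`Cl/[CH:4]=[CH:1]/[CH:9]=[CH2:3].Fc1cccc(C[CH:5]=[O:2])c1`

The ring of six reacting atoms at the transition state runs through C3, C9, C1, C4, O2 and C5 in the reaction `Cl/[CH:4]=[CH:1]/[CH:9]=[CH2:3].Fc1cccc(C[CH:5]=[O:2])c1>>Fc1cccc(C[C@@H:5]2[CH2:3][CH:9]=[CH:1][C@H:4](Cl)[O:2]2)c1`. The step drawn here, read from left to right, is a hetero-Diels-Alder reaction of a diene with a heterodienophile. The diene `[CH2:3]=[CH:9]/[CH:1]=[CH:4]/Cl` ends in a methylene carbon, C3, at one side and in C4, which bears the chlorine, at the other. The partner `[O:2]=[CH:5]Cc1cccc(F)c1` brings the carbon-oxygen double bond C5-O2, with C5 joined through a methylene group to a fluorinated benzene ring. Two bonds form: C3-C5 forms between the methylene end of the diene and the carbonyl carbon, and C4-O2 forms between the chlorine-bearing carbon and the oxygen. C9-C1 rises to a double bond, while C3-C9, C1-C4 and C5-O2 each drop to a single bond. The product `Fc1cccc(C[C@@H:5]2[CH2:3][CH:9]=[CH:1][C@H:4](Cl)[O:2]2)c1` contains a six-membered ring with one oxygen atom, with the chlorine on C4 and the fluorinated benzyl arm on C5. The transition state is endo.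

The saddle point and the minima on both sides were optimised at B3LYP-D3(BJ)/def2-SVP, and each of the four other levels below is a single point on those geometries. How high is the barrier at each level, and how far does the number differ from one level to another? Here the level is B3LYP-D3(BJ)/def2-SVP in the gas phase, energies are told in electronic energy and a barrier is measured from the separated molecules, save where something else is named.

The shifts come first. Three of the single points keep the basis set of the optimisation. For the first of these, in electronic energy in the gas phase, the change from B3LYP-D3(BJ)/def2-SVP to B3LYP/def2-SVP//B3LYP-D3(BJ)/def2-SVP raises the barrier, counted from the separated molecules, by 12.5 kcal/mol. For the second, in electronic energy in the gas phase, the change from B3LYP-D3(BJ)/def2-SVP to PBE0-D3(BJ)/def2-SVP//B3LYP-D3(BJ)/def2-SVP lowers the barrier, counted from the separated molecules, by 1.9 kcal/mol. For the third, in electronic energy in the gas phase, the change from B3LYP-D3(BJ)/def2-SVP to ωB97X-D/def2-SVP//B3LYP-D3(BJ)/def2-SVP raises the barrier, counted from the separated molecules, by 3.6 kcal/mol. The fourth single point differs in its basis set as well. Here, in electronic energy in the gas phase, the change from B3LYP-D3(BJ)/def2-SVP to ωB97M-V/def2-TZVP//B3LYP-D3(BJ)/def2-SVP raises the barrier, counted from the separated molecules, by 6.9 kcal/mol.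

What, then, are the barriers themselves? The starting value is a barrier of 15.6 kcal/mol in electronic energy above the separated molecules at B3LYP-D3(BJ)/def2-SVP in the gas phase. The first single point yields a barrier of 28.1 kcal/mol in electronic energy above the separated molecules at B3LYP/def2-SVP//B3LYP-D3(BJ)/def2-SVP in the gas phase. The second comes to a barrier of 13.7 kcal/mol in electronic energy above the separated molecules at PBE0-D3(BJ)/def2-SVP//B3LYP-D3(BJ)/def2-SVP in the gas phase. The third stands at a barrier of 19.2 kcal/mol in electronic energy above the separated molecules at ωB97X-D/def2-SVP//B3LYP-D3(BJ)/def2-SVP in the gas phase. The fourth, with its own basis set, yields a barrier of 22.5 kcal/mol in electronic energy above the separated molecules at ωB97M-V/def2-TZVP//B3LYP-D3(BJ)/def2-SVP in the gas phase.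

What energy does each level assign to the two ends of the path, the separate reactants and the product? The optimisation level assigns the step a -32.1 kcal/mol reaction energy in electronic energy between the separate, relaxed molecules of the two sides at B3LYP-D3(BJ)/def2-SVP in the gas phase. The first single point yields a -23.2 kcal/mol reaction energy in electronic energy between the separate, relaxed molecules of the two sides at B3LYP/def2-SVP//B3LYP-D3(BJ)/def2-SVP in the gas phase. The second comes to a -39.9 kcal/mol reaction energy in electronic energy between the separate, relaxed molecules of the two sides at PBE0-D3(BJ)/def2-SVP//B3LYP-D3(BJ)/def2-SVP in the gas phase. The third stands at a -37.0 kcal/mol reaction energy in electronic energy between the separate, relaxed molecules of the two sides at ωB97X-D/def2-SVP//B3LYP-D3(BJ)/def2-SVP in the gas phase. The fourth yields a -31.4 kcal/mol reaction energy in electronic energy between the separate, relaxed molecules of the two sides at ωB97M-V/def2-TZVP//B3LYP-D3(BJ)/def2-SVP in the gas phase.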